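The bonds to be made and broken can be read from the drawing: `C[N+:6]([C-:9](CC#N)[CH:3]=[CH2:7])=[CH2:8]>>C[N:6]1[C:9](CC#N)=[CH:3][CH2:7][CH2:8]1`. The step drawn here, read from left to right, is a 1,5-electrocyclisation of a C-vinyl azomethine ylide. C8-C7 is the one new bond. N6-C8 drops to a single bond, C3-C7 drops to a single bond, and C9-C3 rises to a double bond. No bond breaks outright. The reactant is an open chain with a positive charge on N6 and a negative charge on C9. N6 bears a methyl group and a double bond to C8, a methylene end. C9 bears a cyanomethyl group and is bonded to C3, which has one hydrogen and a double bond to C7, the other methylene end. The product is a neutral five-membered ring of N6, C9, C3, C7 and C8, with the cyanomethyl group on C9 and methylene carbons at C7 and C8.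

All energies are electronic energies in the gas phase; by reaction energy is meant the difference between the reactant and the product, each at its lowest located minimum; the two levels differ in how the energy is computed, not in the structures: the geometries are those of B3LYP-D3(BJ)/def2-SVP. For this step the calculation gives a reaction energy of -43.7 kcal/mol at M06-2X/def2-TZVP and of -47.3 kcal/mol at ωB97M-V/def2-TZVP; the shift is -3.6 kcal/mol. Over 124 counted steps of this class, shifts run from -4.4 kcal/mol to -2.1 kcal/mol in eight cases of ten, with a median of -3.5 kcal/mol; this step, one of those counted, lies inside that span. With a further step of this class in hand, take 3.5 kcal/mol off its reaction energy at M06-2X/def2-TZVP to estimate the one at ωB97M-V/def2-TZVP, allowing 1.4 kcal/mol, that span's farthest reach from its median; the margin tells how well the one level can stand in for the other in this class, not how accurate either is. This step by the rule: -43.7 kcal/mol less 3.5 kcal/mol comes to -47.2 kcal/mol, where ωB97M-V/def2-TZVP gives -47.3 kcal/mol; the difference, 0.1 kcal/mol, is inside the margin.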